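Notes to self on the hydrogen shift in `[H]/[O+]=[C-:1]/[CH:4]=C\N>>NC=[C:4]=[CH:1]O`.

The ring in which everything happens has three atoms: C1, C4 and H4. C1 and C4 are already bonded to each other, and H4 travels across that bond. In the reactant `[H]/[O+]=[C-:1]/[CH:4]=C\N` the hydrogen H4 sits on C4, which also carries the double bond to the carbon bearing the amino group. C1 is drawn with a negative formal charge and is double bonded to a positively charged oxygen that holds its own hydrogen. In the product `NC=[C:4]=[CH:1]O` there are no formal charges: C1 carries the former H4 and a hydroxyl group, and C4 is the middle carbon of two cumulated double bonds.

Reading the bonds off the drawings: C1-H4 forms. C4-H4 breaks. C1-C4 rises to a double bond.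

Questions for the walk along the path. Where do the atoms of the ring stand at the start of the stretch in which the bonds change, and what is the energy there? Where does the transition state lie? Does the path have one stage or several? How high is the barrier?

Two conventions to fix before any number turns up. For the energies: unless something else is named, an energy here is an electronic energy at B3LYP-D3(BJ)/def2-SVP in the gas phase, and a barrier is counted from the minimum at the reactant end of the path. For the bonds: bond orders are Wiberg bond orders in the IAO basis.

Start at the reactant end and look at where H4 is relative to its two carbons. In the calculation, 1% into the stretch of the path in which the bonds change, the electronic energy at B3LYP-D3(BJ)/def2-SVP in the gas phase stands at 29.9 kcal/mol above the minimum at the reactant end of the path; C1-H4 is 1.91 Å long (bond order 0.06), C4-H4 is 1.11 Å long (0.86).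

Next thing to look at is the middle of the stretch, again with an eye on both distances to H4. There, 51% into that stretch the energy stands at 47.1 kcal/mol; C1-H4 is 1.41 Å long (bond order 0.32), C4-H4 is 1.24 Å long (0.57).

Now the markers for each bond. For the new bond, C1-H4 reaches half of its change at 62% of the stretch of the path in which the bonds change. For the old one, C4-H4 reaches half of its change at 58% of that stretch.

Where is the top? The computed path says that the transition state lies at 61% of that stretch. As a description of its character, judged by how far the bond changes have come, the transition state is central. On the number of stages, along the path the bonds change in one stage.

Then the far end of the stretch, where the thing to check is which carbon now holds H4. At this end, 98% into the stretch of the path in which the bonds change, the electronic energy at B3LYP-D3(BJ)/def2-SVP in the gas phase stands at 23.1 kcal/mol above the minimum at the reactant end of the path; C1-H4 is 1.14 Å long (bond order 0.87), C4-H4 is 1.74 Å long (0.05).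

That leaves the height of the top itself. The path's own geometry level yields a barrier of 48.7 kcal/mol in electronic energy above the minimum at the reactant end of the path at B3LYP-D3(BJ)/def2-SVP in the gas phase. A single-point check on the same geometries comes out as a barrier of 48.6 kcal/mol in electronic energy above the minimum at the reactant end of the path at ωB97M-V/def2-TZVP//B3LYP-D3(BJ)/def2-SVP in the gas phase.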